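`C=[C:6]([N:8]=[C:3]=CN)[CH3:7]`

A: Four atoms make up the ring in which the bonds change: C7, C6, N8 and C3. The reaction as drawn is `C=[C:6]([N:8]=[C:3]=CN)[CH3:7]>>C=[C:6]=[N:8]/[C:3](=C\N)[CH3:7]`.

B: What moves in it?

A: The methyl carbon C7. In `C=[C:6]([CH3:7])[N:8]=[C:3]=CN` it is bonded to C6, which also carries a methylene end and N8. N8 is joined to C3 by a double bond, and C3 is joined by another double bond to the carbon bearing the amino group. In `C=[C:6]=[N:8]/[C:3]([CH3:7])=C\N` C7 is bonded to C3.

B: Then C7-C3 forms and C7-C6 breaks. What about the other two bonds of the ring?

A: C6-N8 rises to a double bond, and N8-C3 drops to a single bond. The ring is closed in neither drawn structure: C7 is bonded to C6 in one and to C3 in the other.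

B: And the neighbours of C6 and C3?

A: C6 goes from three bonded neighbours to two, the methylene carbon and N8, with a double bond to each. C3 goes from two neighbours to three: N8, C7 and the carbon bearing the amino group, which it keeps by a double bond.

B: Let us settle the terms for the path.

A: Unless something else is named, an energy here is an electronic energy at B3LYP-D3(BJ)/def2-SVP in the gas phase, and a barrier is counted from the minimum at the reactant end of the path. The bond orders are of Wiberg's kind, in the IAO basis.

B: Where does C7 stand between C6 and C3 on the climb?

A: At 27% of the stretch of the path in which the bonds change the electronic energy at B3LYP-D3(BJ)/def2-SVP in the gas phase is 75.7 kcal/mol above the minimum at the reactant end of the path, with C7-C3 at 2.09 Å (bond order 0.17), C7-C6 at 1.84 Å (0.83).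

B: Where does the transition state lie?

A: The transition state lies at 51% of the stretch of the path in which the bonds change.

B: How far have C7-C3 and C7-C6 changed in bond order there?

A: The two forming and breaking bonds have made 50% of their change in bond order at the transition state, on average: by that measure (under 40% early, over 60% late) it is central; where it lies on the way, in per cent of the stretch, is another measure.

B: How high is the barrier?

A: The calculation finds an 89.4 kcal/mol barrier in electronic energy above the minimum at the reactant end of the path at B3LYP-D3(BJ)/def2-SVP in the gas phase. Beside it stands a 91.8 kcal/mol barrier in electronic energy above the minimum at the reactant end of the path at ωB97M-V/def2-TZVP//B3LYP-D3(BJ)/def2-SVP in the gas phase. The path runs in one stage.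

B: And on the other side of the saddle point, where does C7 stand between C6 and C3?

A: At 95% of the stretch of the path in which the bonds change the electronic energy at B3LYP-D3(BJ)/def2-SVP in the gas phase is 49.9 kcal/mol above the minimum at the reactant end of the path, with C7-C3 at 1.72 Å (bond order 0.94), C7-C6 at 2.26 Å (0.05). The point at 95% of that stretch is not the path's end: its energy stands 64.0 kcal/mol above the minimum at the product end of the path. The calculation gives a -14.1 kcal/mol reaction energy in electronic energy between the minima at the two ends of the path at B3LYP-D3(BJ)/def2-SVP in the gas phase.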